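The step under discussion is drawn as `n1c(scc1-c1ccncc1)Nc1[c:3]c(OC[CH:7]=[CH2:2])c(C)cc1>>O1c2c(C)ccc([c:3]2[CH2:2][CH:7]C1)Nc1scc(n1)-c1ccncc1`. In the reactant, C3 is an aryl carbon that carries neither hydrogen nor substituent, and it has two ring neighbours. One bears the nitrogen that links the benzene ring to a thiazole with a pyridyl group; the other bears the ether oxygen, and the next ring carbon beyond that one bears the methyl group. The oxygen is joined through a methylene to C7, the inner alkene carbon, and C2 is the terminal methylene of the same alkene, with only hydrogens on it. C3 and C2 belong to one molecule, so a new bond between them closes a ring. The drawing shows an attack of an aryl radical on an allyl group that closes a six-membered ring. As drawn, C2-C3 forms and C2-C7 drops to a single bond, and the product carries its open valence on C7.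

What remains open can be put as questions. How long is C2-C3 at the transition state, and how far does C2-C7 stand there from its length in the reactant? In the reactant, the optimised structure has C2-C7 measuring 1.32 Å at the reactant end of the path. The transition state shows C2-C3 at 2.30 Å at the transition state and a C2-C7 distance of 1.34 Å at the saddle. The product side has C2-C3 measuring 1.51 Å at the product end and a C2-C7 distance of 1.49 Å at the product end of the path.

How high is the step, and where does it finish? For these two questions, the scale is gas-phase electronic energy, from the minimum at the start of the path. The structures and energies were produced by a neural network potential, OrbMol v2. The computation shows a barrier of 9.2 kcal/mol. The step finishes with a -35.1 kcal/mol reaction energy, from one end of the path to the other. The path began from a single initial conformer. The potential was trained to match ωB97M-V/def2-TZVPD.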